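How high is the barrier for turning this amide bond? I turn to the drawing. `c12c(c(ncc2OC)-n2cnc(C(F)(F)F)n2)[nH]c[c:1]1[C:3]([C:7](=[O:6])[N:2]1[CH2:5]c2cccc(c2C[CH2:4]1)-c1ccccn1)=O` The moving part is C7-N2, and I follow it from one end to the other. The step is a turn about the bond from carbon to nitrogen in a tertiary amide. C7 carries O6 and joins C3, a ketone carbon, and C3 joins C1 on a fused ring system. N2 sits in a ring fused to a benzene ring, and it carries the methylene groups C4 and C5. A pyridine ring hangs on that benzene ring. I want numbers for this bond. OrbMol v2 (a neural network potential) provided structures and energies. Before I read them, I set down a forecast made from the drawing alone.

The forecaster began at the axis C7-N2, whose partial double bond had to break at the saddle point as the lone pair on N2 left conjugation with the carbonyl C7-O6. The neighbouring ketone pulled electrons and ought to have strengthened the donation from N2, which pushed the barrier up, yet the adjacent carbonyls and the bulky indole-like group crowded the planar start, and the forecaster took the dicarbonyl unit to be twisted already. Rotation relieved part of that strain and the ketone offered some alternative conjugation, and the forecaster judged that these effects cancelled or pulled the barrier slightly down. In the gas phase nothing stabilised the polar planar amide, and that placed the barrier, in the forecaster's mind, beneath the usual amide values. The planar forms differed only in which methylene faced O6 and which faced the ketone, with C5 taken as benzylic beside the fused ring, C4 as next to the saturated methylene of the ring, and the pyridyl group as too far off to matter. The forecaster therefore put the end almost level with the start, a touch above it. At the saddle point the forecaster pictured N2 pyramidalising and the axis taking on single-bond character.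

Now I open the calculation. Gas-phase electronic energy is meant, counted from the starting minimum. The path climbs to a saddle point 20.3 kcal/mol above the start. The path began from one starting conformer. The guess of 14.5 kcal/mol for the barrier lay 5.8 kcal/mol too low. The step ends 2.9 kcal/mol below its start. The guess for the end minus the start, 0.3 kcal/mol, proved 3.2 kcal/mol too high. I also note a return barrier of 23.2 kcal/mol.

Now the geometry. C7-N2 moves from 1.34 Å through 1.42 Å at the saddle point to 1.35 Å. On the axis at the transition state the forecaster named 1.44 Å, which is 0.02 Å too long. C7-O6 is 1.22 Å in the form it leaves, 1.20 Å in the transition state and 1.22 Å in the form it reaches. At the saddle point C7-C3 reads 1.53 Å; it is 1.54 Å in the form it leaves and 1.54 Å in the form it reaches.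

I turn to the groups on N2. The side of O6 is held by C5 in the form it leaves and by C4 in the form it reaches. The dihedral angle O6-C7-N2-C4 is about -175° in the form it leaves, 60° in the transition structure and about 0° in the form it reaches. In the form it leaves the dihedral angle O6-C7-N2-C5 is about 0°, at the transition state -68°, in the form it reaches about -165°. At the transition state both groups on N2 lean toward O6, one on each face of the carbonyl plane. At the transition state the total of the bond angles around N2 comes to about 340°; it is 360° in the form it leaves and 359° in the form it reaches. Only one of the two ways over the top was calculated. The tilt about C3-C7, counted from flat, moves from about 50° through about 55° at the saddle to about 45°. One line remains on where these energies come from. The potential was trained to match ωB97M-V in def2-TZVPD.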